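`COC[N:3]=[N+:1]=[N-:2].N#C[C:4](C#N)=[CH2:5]`

Notes to self on the azide step. The ring to keep in view has five atoms: N3, N1 and N2 from one molecule, C4 and C5 from the other. The whole step as drawn: `COC[N:3]=[N+:1]=[N-:2].N#C[C:4](C#N)=[CH2:5]>>COC[N:3]1[N:1]=[N:2][C:4](C#N)(C#N)[CH2:5]1`. The step drawn here, read from left to right, is a 1,3-dipolar cycloaddition of an azide to an alkene.

Reading the left side: N3 carries the methoxymethyl group, attached through that group's methylene carbon, and N3 is doubly bonded to N1. N1 bears the formal plus charge. N2, the terminal nitrogen, bears the formal minus charge. In the other molecule, C4 carries two cyano groups and is doubly bonded to C5, a methylene end with its two hydrogens.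

Reading the right side: N3 is joined to C5 and N2 is joined to C4, which closes the ring. It runs N3, N1, N2, C4, C5 and back to N3, with three nitrogens in a row and a double bond drawn between N1 and N2. Two bonds form, N3-C5 and N2-C4. N3-N1 drops to a single bond, and C5-C4 drops to a single bond as well. N3-C5 ties the nitrogen bearing the methoxymethyl group to the methylene end. N2-C4 ties the terminal nitrogen to the carbon bearing both cyano groups. Both cyano groups stay on C4 throughout.

Conventions for everything below: the level is B3LYP-D3(BJ)/def2-SVP in the gas phase, the energies are given in electronic energy and a barrier is counted from the complex of the two partners, unless something else is named. One more convention: by bond order is meant the Wiberg bond order in the IAO basis.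

Now along the path, with N3-C5 and N2-C4 as the two distances to watch: the point at 26% of the stretch of the path in which the bonds change has an electronic energy at B3LYP-D3(BJ)/def2-SVP in the gas phase of 10.8 kcal/mol above the complex of the two partners, with 2.13 Å for N3-C5 (bond order 0.25), 2.61 Å for N2-C4 (0.09).

Where does the transition state lie? The transition state comes at 41% of the stretch of the path in which the bonds change.

How high is it? The calculation finds a 14.0 kcal/mol barrier at B3LYP-D3(BJ)/def2-SVP in the gas phase, in electronic energy, above the complex of the two partners. Right beside it stands a 16.4 kcal/mol barrier at ωB97M-V/def2-TZVP//B3LYP-D3(BJ)/def2-SVP in the gas phase, in electronic energy, above the complex of the two partners.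

How far have the two forming bonds come at that point? The two forming bonds have made 35% of their change in bond order at the transition state, on average: by that measure (under 40% early, over 60% late) it is early; where it lies on the way, in per cent of the stretch, is another measure.

Which of N3-C5 and N2-C4 has come further there? At the transition state, N3-C5 is further along than N2-C4.

Do these two bonds change together or one after the other? Along the path N2-C4 lags behind N3-C5. Taking each bond on its own, N3-C5 has made half of its change by 42% of the stretch of the path in which the bonds change, and N2-C4 has made half of its change by 66% of that stretch. The path has a single stage.

Once more N3-C5 and N2-C4: the point at 100% of the stretch of the path in which the bonds change has an electronic energy at B3LYP-D3(BJ)/def2-SVP in the gas phase of 10.1 kcal/mol below the complex of the two partners, with 1.48 Å for N3-C5 (bond order 0.95), 1.65 Å for N2-C4 (0.83). The point at 100% of that stretch is not the path's end: its energy stands 3.1 kcal/mol above the minimum at the product end of the path. The step as a whole has a -13.2 kcal/mol reaction energy at B3LYP-D3(BJ)/def2-SVP in the gas phase, in electronic energy, between the minima at the two ends of the path.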